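`C[C:1](=[O:9])[N:4](C(F)F)[Si:3](C)(C)C>>C/[C:1]([O:9][Si:3](C)(C)C)=[N:4]\C(F)F`

`COC[N:4]([C:1](C)=[O:9])[Si:3](C)(C)C>>COC/[N:4]=[C:1](\C)[O:9][Si:3](C)(C)C`

As drawn, from left to right, either reaction is a 1,3-shift of a silyl group from nitrogen to oxygen.

Both starting molecules share the same working core: an acetamide whose nitrogen carries a trimethylsilyl group. C1 is the carbonyl carbon, with a methyl group on it and a double bond to O9. N4 is the amide nitrogen, bonded to C1 and to Si3, and Si3 carries three methyl groups. In the difluoromethyl member and the methoxymethyl member alike, Si3-O9 forms and Si3-N4 breaks. N4-C1 rises to a double bond, and C1-O9 drops to a single bond.

The one group that is changed is the third substituent on N4. In the difluoromethyl member it is a carbon bearing two fluorines and one hydrogen. In the methoxymethyl member it is a methylene carbon bearing a methoxy group. In both, this group sits directly on N4, an atom of the reacting set, whose bond to silicon breaks and whose bond to C1 becomes double. It stays on N4 throughout, and its own bonds are drawn unchanged. Each product has C1 bearing its methyl group, double-bonded to N4 and singly bonded to O9, and O9 carries the trimethylsilyl group.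

Every barrier below is an electronic energy at B3LYP-D3(BJ)/def2-SVP; at 1.0 kcal/mol or less a gap counts as too close to call; each structure is the one optimised in the gas phase, and the solvent model is laid on it by a single point; both members' barriers are counted from the reactant at its lowest located minimum.

The difluoromethyl member's barrier stands at 18.3 kcal/mol and the methoxymethyl member's at 19.4 kcal/mol in the gas phase; the difluoromethyl member's is the lower by 1.1 kcal/mol.

The difluoromethyl member comes to a barrier of 19.2 kcal/mol in a conductor-like polarizable continuum model of acetonitrile, the methoxymethyl member to one of 20.7 kcal/mol, a gap of 1.5 kcal/mol with the difluoromethyl member as the lower.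

The difluoromethyl member's barrier moves by +0.9 kcal/mol from the gas phase to the conductor-like model of acetonitrile, the methoxymethyl member's by +1.3 kcal/mol; the methoxymethyl member's barrier less the difluoromethyl member's makes a gap of +1.1 kcal/mol before the change and of +1.5 kcal/mol after, a move of 0.4 kcal/mol.

Among 244 counted pairs that 171 reactions of the class form, barriers move by 0.8 kcal/mol in the median, gaps by 0.2 kcal/mol, each taken without its sign; in eight of ten pairs the gap moves by 0.5 kcal/mol at most; among the 162 pairs with a called gap in the gas phase the order is the same in the conductor-like model of acetonitrile for 152, the other way round for none and too close to call for 10; this pair is one of those counted.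

If a further pair of this class is in question, the gap in the gas phase stands for the gap in the conductor-like model of acetonitrile, give or take 0.5 kcal/mol in eight cases of ten; against a gap's 0.2 kcal/mol, a barrier's own median move is 0.8 kcal/mol: twice as much or more; these numbers are on the change of medium alone, not on how true the continuum model is.

With 0.4 kcal/mol, the move of this pair's gap lies within the 0.5 kcal/mol that eight of ten keep; the order of the two holds, with the difluoromethyl member the lower in the gas phase as in the conductor-like model of acetonitrile.

How often such an estimate holds was counted on some computed cases of the class; for further cases it may hold less often.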